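`[CH:4]#[N+:2][CH2-:1].COC[C:9]#[CH:3]>>COC[C:9]1=[CH:3][CH:4]=[N:2][CH2:1]1`

`[CH:4]#[N+:2][CH2-:1].Fc1ccc([C:9]#[CH:3])cc1>>Fc1ccc([C:9]2=[CH:3][CH:4]=[N:2][CH2:1]2)cc1`

One class holds both reactions shown: taken from left to right as drawn, either one is a 1,3-dipolar cycloaddition of a nitrile ylide to an alkyne.

One change separates the two reactions: the group on C9 is methoxymethyl in the methoxymethyl member and 4-fluorophenyl in the 4-fluorophenyl member. Left-hand side, in both members: the nitrile ylide, a three-atom chain running from C4 through N2 to C1, with a positive formal charge on N2 and a negative one on C1, a methylene end. Its partner is a terminal alkyne, with C3 as the end carbon and C9 as the inner one. Right-hand side: one molecule, a five-membered ring of C9, C3, C4, N2 and C1. The right-hand side has two bonds that the left-hand side lacks: C4-C3 forms, and C1-C9 forms. No connection between two atoms is gone. C3-C9, triple on the left, is drawn double in the ring, the carbon-nitrogen triple bond of the ylide is drawn double too, and the formal charges are gone. The varied group sits directly on C9, an atom whose bonds change: on the left C9 is an alkyne carbon, on the right a ring carbon. In the methoxymethyl member, C9 carries a methylene carbon bearing the ether oxygen; in the 4-fluorophenyl member, it carries a benzene ring with fluorine para to C9.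

Neither the kind of energy nor the medium changes: each number is an electronic reaction energy in the gas phase; right-hand side less left-hand side, taken between the separate, relaxed molecules of the two sides: that is either member's reaction energy; lower means further towards the negative; at 1.0 kcal/mol or less apart, two reaction energies are too close to call; the four numbers rest on the structures optimised at B3LYP-D3(BJ)/def2-SVP.

At B3LYP/def2-SVP, -88.8 kcal/mol is computed as the reaction energy of the methoxymethyl member, -87.4 kcal/mol as that of the 4-fluorophenyl member: the methoxymethyl member is lower in reaction energy by 1.4 kcal/mol.

The methoxymethyl member has a reaction energy of -94.3 kcal/mol at B3LYP-D3(BJ)/def2-SVP, the 4-fluorophenyl member one of -93.4 kcal/mol, 0.9 kcal/mol from each other: no lower member is named.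

On paper, the 4-fluorophenyl member's reaction forwards and the methoxymethyl member's backwards add up to an exchange, whose energy is the 4-fluorophenyl member's reaction energy less the methoxymethyl member's.

The step from B3LYP/def2-SVP to B3LYP-D3(BJ)/def2-SVP changes the reaction energy of the methoxymethyl member by -5.5 kcal/mol and that of the 4-fluorophenyl member by -6.0 kcal/mol; that takes the difference from +1.4 kcal/mol to +0.9 kcal/mol: a change of 0.5 kcal/mol.

The count for this class covers 330 pairs built from 305 reactions: signs aside, the median is 7.0 kcal/mol for a reaction energy's shift and 0.7 kcal/mol for a difference's change, and 1.4 kcal/mol bounds the change in eight pairs out of ten; of 218 pairs with a lower member at B3LYP/def2-SVP, that member is still the lower at B3LYP-D3(BJ)/def2-SVP in 161, the other one in 1, and the call is too close in 56; this pair was itself counted for the class.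

If a further pair from the class is to be judged, take the difference as it stands at B3LYP/def2-SVP and use that value at B3LYP-D3(BJ)/def2-SVP: eight pairs out of ten stay within 1.4 kcal/mol; the lower member stays the lower in 161 of 218 pairs that can be ranked; a difference changes by 0.7 kcal/mol in the median, a reaction energy on its own shifts by 7.0 kcal/mol: at least twice as much; whether either level is right in itself, these counts do not say.

For this pair the rule is off by 0.5 kcal/mol, a miss within the 1.4 kcal/mol that covers eight pairs in ten; the methoxymethyl member lies lower at B3LYP/def2-SVP, while at B3LYP-D3(BJ)/def2-SVP no lower member can be named.

How often such an estimate holds was counted on some computed cases of the class; for further cases it may hold less often.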